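Two bonds have to be made in `CC(=O)[N-:8]/[N+:7](C)=[N:2]/C.C[C:4]#[C:5]C(F)(F)F>>CC(=O)[N:8]1[N:7](C)[N:2](C)[C:4](C)=[C:5]1C(F)(F)F`: N2-C4 and N8-C5. No bond is drawn as breaking. N2-N7 drops to a single bond, and C4-C5 drops from a triple to a double bond.

The step drawn here, read from left to right, is a 1,3-dipolar cycloaddition of an azimine to an alkyne.

What can be read off the drawing? The azimine is a chain of three nitrogens. N8 bears the acetyl group and the formal negative charge. N7 bears a methyl group and the formal positive charge. N2 bears a methyl group and is double-bonded to N7. In the alkyne, C4 bears a methyl group and C5 bears the trifluoromethyl group.

Which atoms meet which? The labels settle that: N2 joins C4, and N8 joins C5. Only the two ends of the nitrogen chain take a new neighbour, and N7 keeps the three it has. C4 and C5 each gain one neighbour. The drawn product holds a five-membered ring of three nitrogens and two carbons, and its formal charges are gone. In that ring N7 stands between N2 and N8, and all the substituents stay on the atoms that carry them in the two partners.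

The drawing leaves the rest open: where the transition state lies, what the barrier is, and how the two new bonds share out their change. For these the path itself is needed. Unless something else is named, an energy here is an electronic energy at B3LYP-D3(BJ)/def2-SVP in the gas phase, and a barrier is counted from the complex of the two partners. By bond order is meant the Wiberg bond order in the IAO basis.

What is there to look at in the molecule? The distance between N2 and C4 and the distance between N8 and C5, each with its bond order. In the calculation, at 24% of the stretch of the path in which the bonds change the electronic energy at B3LYP-D3(BJ)/def2-SVP in the gas phase is 15.8 kcal/mol above the complex of the two partners, with N2-C4 at 2.45 Å (bond order 0.12), N8-C5 at 2.42 Å (0.12).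

Where does the transition state lie? The transition state comes at 48% of the stretch of the path in which the bonds change. Judged by how far the bond changes have come, the transition state is early.

What is the barrier? The climb to that saddle point costs a barrier in electronic energy above the complex of the two partners at B3LYP-D3(BJ)/def2-SVP in the gas phase that comes to 19.2 kcal/mol. Beside it the calculation places a barrier in electronic energy above the complex of the two partners at ωB97M-V/def2-TZVP//B3LYP-D3(BJ)/def2-SVP in the gas phase that comes to 23.4 kcal/mol.

Do the two new bonds change together or one after the other? N2-C4 and N8-C5 are about equally far along at the transition state. Over the whole stretch, N2-C4 reaches half of its change at 61% of the stretch of the path in which the bonds change, and N8-C5 reaches half of its change at 66% of that stretch.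

How many stages does the path pass through? The path has a single stage.

Past the saddle point, the same two distances and their bond orders are the things to look at once more. Next in the calculation, at 73% of the stretch of the path in which the bonds change the electronic energy at B3LYP-D3(BJ)/def2-SVP in the gas phase is 8.7 kcal/mol above the complex of the two partners, with N2-C4 at 1.74 Å (bond order 0.78), N8-C5 at 1.96 Å (0.60). The point at 73% of that stretch is not the path's end: its energy stands 60.0 kcal/mol above the minimum at the product end of the path. The calculation arrives at a reaction energy of -51.3 kcal/mol in electronic energy between the minima at the two ends of the path at B3LYP-D3(BJ)/def2-SVP in the gas phase.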